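`N#CC[S:8](=O)CC#N.O=[N+]([O-])c1cccc([C:7](=[O:1])[O:9][OH:5])c1`

The bonds we need on the board are S8-O5, H5-O1, O5-H5 and O5-O9, and they belong to this step as drawn: `N#CC[S:8](=O)CC#N.O=[N+]([O-])c1cccc([C:7](=[O:1])[O:9][OH:5])c1>>N#CC[S:8](=O)(CC#N)=[O:5].O=[N+]([O-])c1cccc([C:7]([OH:1])=[O:9])c1`. Let us read across the sulfur side. S8 bears one oxygen on the left and two on the right, and its two arms, each a methylene carrying a cyano group, are drawn alike on both sides. The new oxygen on S8 is O5. Now we read across the acid side. On the left, C7 carries O1 as its doubly bonded oxygen and O9 as the start of the peroxy chain, and O5 carries H5. On the right, the former H5 sits on O1 and O9 is the doubly bonded oxygen on C7. The ring with its nitro group looks the same on both sides.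

So we can write the changes out. S8-O5 forms and H5-O1 forms, while O5-H5 breaks and O5-O9 breaks. In the drawing, C7-O1 drops to a single bond and O9-C7 rises to a double bond.

As drawn, from left to right, this step is an oxidation of a sulfoxide to a sulfone by a peracid. The barrier is computed for the neutral sulfoxide and the neutral peracid in the gas phase, so it gives no rate, and this step alone does not show how a sulfoxide compares with its sulfide.

Our questions are about one saddle point. How high is the pass? From which starting point do we count it? What becomes of that number when we keep the geometries and change the method? And what does a surrounding continuum do to it?

We need a convention for all of this: what follows is electronic energy at ωB97M-V/def2-TZVP on geometries from B3LYP-D3(BJ)/def2-SVP in the gas phase, with each barrier counted from the separated molecules, wherever nothing else is named. On that footing, the saddle point of our step carries a 22.4 kcal/mol barrier at ωB97M-V/def2-TZVP//B3LYP-D3(BJ)/def2-SVP in the gas phase, in electronic energy, above the separated molecules.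

Two partners can also settle into a complex, and that minimum offers us a second zero. The same saddle point then stands at a 29.9 kcal/mol barrier at ωB97M-V/def2-TZVP//B3LYP-D3(BJ)/def2-SVP in the gas phase, in electronic energy, above the complex of the two partners. How far apart do the two zeros lie on the method that gave us the geometries? Counted from the complex of the two partners the barrier in electronic energy at B3LYP-D3(BJ)/def2-SVP in the gas phase is 11.0 kcal/mol higher than counted from the separated molecules. Keep basis-set superposition in mind: with a double-zeta basis, partners that sit close use each other's basis functions, so the complex and the saddle point both come out a few kcal/mol too low relative to the separated molecules.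

Now we change only the method, with every structure kept as it is. Across the four methods, the barrier in electronic energy above the separated molecules in the gas phase, always with the saddle point and the minima on both sides as optimised at B3LYP-D3(BJ)/def2-SVP, comes to 10.9 kcal/mol at B3LYP-D3(BJ)/def2-SVP, 21.4 kcal/mol at ωB97X-D/6-311+G(d,p), 22.1 kcal/mol at ωB97X-D/def2-TZVP and 22.4 kcal/mol at ωB97M-V/def2-TZVP. We can write two of those shifts out, one at a time. In electronic energy in the gas phase, the change from B3LYP-D3(BJ)/def2-SVP to ωB97X-D/6-311+G(d,p)//B3LYP-D3(BJ)/def2-SVP raises the barrier, counted from the separated molecules, by 10.5 kcal/mol. In electronic energy in the gas phase, the change from B3LYP-D3(BJ)/def2-SVP to ωB97X-D/def2-TZVP//B3LYP-D3(BJ)/def2-SVP raises the barrier, counted from the separated molecules, by 11.2 kcal/mol.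

Last, we wrap the molecules in a continuum, with two models for each of two media. We start with the first medium. The barrier, counted from the separated molecules, moves by 0.7 kcal/mol on the way from the gas phase into a conductor-like polarizable continuum model of acetonitrile, at B3LYP-D3(BJ)/def2-SVP, in electronic energy: the two values count as about the same. The barrier, counted from the separated molecules, rises by 1.2 kcal/mol on the way from the gas phase into the SMD (solvation model based on density) continuum model of acetonitrile, at B3LYP-D3(BJ)/def2-SVP, in electronic energy. Then we swap the medium. The barrier, counted from the separated molecules, moves by 0.4 kcal/mol on the way from the gas phase into a conductor-like polarizable continuum model of toluene, at B3LYP-D3(BJ)/def2-SVP, in electronic energy: the two values count as about the same. The barrier, counted from the separated molecules, rises by 1.3 kcal/mol on the way from the gas phase into the SMD (solvation model based on density) continuum model of toluene, at B3LYP-D3(BJ)/def2-SVP, in electronic energy.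

Where does the step lead us? The step has a reaction energy of -71.7 kcal/mol at ωB97M-V/def2-TZVP//B3LYP-D3(BJ)/def2-SVP in the gas phase, in electronic energy, between the minima at the two ends of the path. The path shows a reaction energy of -56.7 kcal/mol at B3LYP-D3(BJ)/def2-SVP in the gas phase, in electronic energy, between the minima at the two ends of the path.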